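`O=C1CC[N+:8](=[CH2:9])[N-:5]1.C[Si](C)(C)[C:7]#[CH:3]`

The bonds to make are C9-C3 and N5-C7, and the reaction as drawn shows where they belong: `O=C1CC[N+:8](=[CH2:9])[N-:5]1.C[Si](C)(C)[C:7]#[CH:3]>>C[Si](C)(C)[C:7]1=[CH:3][CH2:9][N:8]2CCC(=O)[N:5]21`. As drawn, from left to right, this step is a 1,3-dipolar cycloaddition of an azomethine imine to an alkyne. The azomethine imine is a five-membered ring holding two neighbouring nitrogen atoms, two methylene groups and a carbonyl group. N8 carries the positive charge and a double bond out of the ring to the methylene end, C9. N5 carries the negative charge and stands between N8 and the carbonyl carbon. The other molecule is a terminal alkyne: C3 bears a hydrogen, and C7 bears a trimethylsilyl group. On the product side, the new bond C9-C3 ties the methylene end to the hydrogen-bearing alkyne carbon, and the new bond N5-C7 ties the negatively charged nitrogen to the silicon-bearing carbon. C9-N8 drops to a single bond, and C3-C7 drops to a double bond; no bond is lost outright. N5 and N8 are neutral in the product. C7 now bears the trimethylsilyl group and N5, and C9 is a methylene group between N8 and C3. The product holds two five-membered rings that share the nitrogen-nitrogen bond. One set of geometries, optimised at B3LYP-D3(BJ)/def2-SVP, serves both levels; electronic energies in the gas phase are used throughout; by reaction energy is meant the difference between the separate, relaxed molecules of the two sides. This step's reaction energy is -59.4 kcal/mol at B3LYP-D3(BJ)/def2-SVP and -55.2 kcal/mol at ωB97M-V/def2-TZVP, a shift of +4.2 kcal/mol. Within the class, over 137 counted steps, shifts run from +0.7 kcal/mol to +2.8 kcal/mol in eight cases of ten, with a median of +1.7 kcal/mol; among those counted, this step lies over that span. For a further step in this class, the class's rule gives that step's reaction energy at ωB97M-V/def2-TZVP as the one at B3LYP-D3(BJ)/def2-SVP plus 1.7 kcal/mol, with a margin of 1.1 kcal/mol, that span's farthest reach from its median; what the margin covers is the shift's spread among the counted steps, not the error of either level. This step by the rule: -59.4 kcal/mol plus 1.7 kcal/mol comes to -57.7 kcal/mol; the calculation at ωB97M-V/def2-TZVP has -55.2 kcal/mol, a gap of 2.5 kcal/mol, outside the margin.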